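A: On seeing `C=[C:3](/[CH:7]=[CH:1]/N)[O:9]C` beside `C=C=C[C@H](N)OC`, the forecaster thought of a shift of the methoxy oxygen along a three-carbon chain.

B: Let me read the drawing for myself. O9 sits on C3 in the reactant and on C1 in the product. C7 lies between those two carbons.

A: Yes. The C3-O9 bond breaks and the C1-O9 bond forms. C1 carries the amino group throughout and ends as a saturated carbon with both heteroatoms on it. C3 ends as the middle carbon of an allene.

B: How did the forecaster picture the saddle point?

A: The forecaster pictured one migration in which the oxygen would be partly attached to both carbons. With C7 between them, that is a ring of four atoms: O9, C3, C7 and C1.

B: And what did it make of the difficulty?

A: The forecaster reasoned that a thermal shift of this kind should be intrinsically hard. It argued that the oxygen lone pair would have to reach both ends of an allyl-type fragment whose relevant orbital has opposite phases there. The forecaster thought the amino group on C1 would ease this somewhat by supporting positive character at that carbon. It thought the methoxy lone pairs could engage both carbons at once. On balance a high barrier was expected.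

B: What about where the saddle point lies on the path?

A: The forecaster judged the allene product to be the costlier side. It expected a late transition state for that reason.

B: And the geometry?

A: The forecaster expected the oxygen to sit roughly midway between C3 and C1. The forming bond should be slightly longer than the breaking one, in the forecaster's view.

B: Then start with the geometry. Which starting length does the breaking bond have?

A: The optimised reactant has a C3-O9 distance of 1.36 Å at the reactant end of the path. At the saddle point the calculation finds a C3-O9 distance of 1.95 Å at the transition state. The forecast of 1.95 Å for C3-O9 came out exactly right, which counts as a hit.

B: Now the other contact.

A: The same structure shows a C1-O9 distance of 2.00 Å. On that distance, the forecast of 2.05 Å for C1-O9 came out 0.05 Å too long, which counts as a hit. In the product the finished bond has a C1-O9 distance of 1.42 Å at the product end of the path.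

B: Is this a proper saddle point, and what moves in it?

A: It has a single imaginary frequency of 573i cm-1. Within that mode, of the stretching of the two forming and breaking bonds in the imaginary mode, C3-O9 makes up 68%.

B: Lengths alone do not tell me how much bonding is left. What definitions apply?

A: A word on definitions: bond orders are Wiberg bond orders in the IAO basis and charges are IAO charges, at B3LYP-D3(BJ)/def2-SVP. The oxygen keeps a C3-O9 bond order of 0.40 at the transition state and has a C1-O9 bond order of 0.38.

B: And the carbon chain underneath?

A: The chain carries a C3-C7 bond order of 1.56 and a C7-C1 bond order of 1.16.

B: How far along is each oxygen bond, counted against its end value?

A: For the breaking bond, C3-O9 has covered 62% of the way to its product bond order. For the forming one, C1-O9 has covered 41% of the way to its product bond order. Averaged, the two forming and breaking bonds have made 51% of their change in bond order on average.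

B: That brings us to the position of the saddle point.

A: The blind forecast that the transition state would be late does not hold: the saddle point is central.

B: Does charge move while the oxygen is between its two carbons?

A: The oxygen goes from O9 with a charge of -0.33 e at the reactant end of the path to O9 with a charge of -0.47 e at the transition state. The amino-bearing carbon goes from C1 with a charge of -0.01 e at the reactant end of the path to C1 with a charge of 0.15 e at the transition state.

B: Then the energies. Under which convention?

A: Here energies are given in electronic energy at ωB97M-V/def2-TZVP//B3LYP-D3(BJ)/def2-SVP in the gas phase, unless something else is named, and a barrier is counted from the minimum at the reactant end of the path. The two minima are separated by a reaction energy of 21.0 kcal/mol in electronic energy between the minima at the two ends of the path at ωB97M-V/def2-TZVP//B3LYP-D3(BJ)/def2-SVP in the gas phase.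

B: And how high is the climb to the four-atom ring?

A: The computed path has a barrier in electronic energy above the minimum at the reactant end of the path at ωB97M-V/def2-TZVP//B3LYP-D3(BJ)/def2-SVP in the gas phase that comes to 70.8 kcal/mol.

B: Set against the number put down beforehand?

A: The blind forecast of 42.0 kcal/mol for the barrier in electronic energy above the minimum at the reactant end of the path at ωB97M-V/def2-TZVP//B3LYP-D3(BJ)/def2-SVP in the gas phase came out 28.8 kcal/mol too low.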